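Look at what is drawn, class: `CS[C:1](=[S:2])[O:4][C:7](C)(C)[CH2:9]C(F)(F)F>>CS[C:1]([SH:2])=[O:4].C[C:7](C)=[CH:9]C(F)(F)F`. C1 carries the methylthio group, holds S2 by a double bond and is tied through O4 to C7. C7 bears two methyl groups, and its neighbour C9 bears the trifluoromethyl group and H9. Which bonds must change? H9-S2 forms, H9-C9 breaks and C7-O4 breaks. O4-C1 rises to a double bond, C1-S2 drops to a single bond and C9-C7 gains double-bond character. At the transition state the reacting atoms form a ring of six atoms.

As drawn, from left to right, this step is a Chugaev elimination.

What would you guess from the drawing alone? The forecaster reasoned that the tertiary centre at C7 would ease the barrier. It expected the trifluoromethyl group on C9 to push the barrier slightly upward. For the energy of the whole step, the forecaster argued that trading the thiocarbonyl for a carbonyl and forming a carbon-carbon double bond would make the step slightly exothermic. It expected the trifluoromethyl-bearing alkene to be somewhat less favourable, with a mildly negative value as the outcome.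

Now you need a convention: energies are given in electronic energy at ωB97M-V/def2-TZVP//B3LYP-D3(BJ)/def2-SVP in the gas phase and a barrier is counted from the reactant at its lowest located minimum, unless something else is named. So how high is the climb? The calculation gives a 36.1 kcal/mol barrier in electronic energy above the reactant at its lowest located minimum at ωB97M-V/def2-TZVP//B3LYP-D3(BJ)/def2-SVP in the gas phase. On the height of that climb, the blind forecast of 34.0 kcal/mol for the barrier in electronic energy above the reactant at its lowest located minimum at ωB97M-V/def2-TZVP//B3LYP-D3(BJ)/def2-SVP in the gas phase was 2.1 kcal/mol too low.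

Keep the saddle point and change the kind of energy. With zero-point energy you have a 31.2 kcal/mol barrier in electronic energy with zero-point energy above the reactant at its lowest located minimum at ωB97M-V/def2-TZVP//B3LYP-D3(BJ)/def2-SVP in the gas phase. Next comes a 31.5 kcal/mol barrier in enthalpy above the reactant at its lowest located minimum at ωB97M-V/def2-TZVP//B3LYP-D3(BJ)/def2-SVP in the gas phase. Free energy then brings a 30.3 kcal/mol barrier in free energy (harmonic, 1 atm) above the reactant at its lowest located minimum at ωB97M-V/def2-TZVP//B3LYP-D3(BJ)/def2-SVP in the gas phase.

What are low modes after Grimme? Each vibration's entropy lies between that of a harmonic oscillator and that of a free rotor, the softer vibrations sitting closer to the rotor, while zero-point energy and enthalpy stay harmonic. That treatment gives a 30.6 kcal/mol barrier in free energy (low modes after Grimme, 1 atm) above the reactant at its lowest located minimum at ωB97M-V/def2-TZVP//B3LYP-D3(BJ)/def2-SVP in the gas phase. Switch the standard state and the harmonic figure is a 30.3 kcal/mol barrier in free energy (harmonic, 1 M) above the reactant at its lowest located minimum at ωB97M-V/def2-TZVP//B3LYP-D3(BJ)/def2-SVP in the gas phase. The same switch on the Grimme treatment gives a 30.6 kcal/mol barrier in free energy (low modes after Grimme, 1 M) above the reactant at its lowest located minimum at ωB97M-V/def2-TZVP//B3LYP-D3(BJ)/def2-SVP in the gas phase.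

And if you change the level? Level after level on the same structures (the saddle point and the minima on both sides, from B3LYP-D3(BJ)/def2-SVP), the barrier in electronic energy above the reactant at its lowest located minimum in the gas phase reads 30.1 kcal/mol at B3LYP-D3(BJ)/def2-SVP, 32.6 kcal/mol at PBE0-D3(BJ)/def2-SVP, 30.9 kcal/mol at PBE0-D3(BJ)/def2-TZVP, 35.9 kcal/mol at ωB97X-D/def2-SVP and 36.1 kcal/mol at ωB97M-V/def2-TZVP. Now measure each against the level of the geometry. To begin, going from B3LYP-D3(BJ)/def2-SVP to PBE0-D3(BJ)/def2-SVP//B3LYP-D3(BJ)/def2-SVP, in electronic energy in the gas phase, raises the barrier, counted from the reactant at its lowest located minimum, by 2.5 kcal/mol. Next, going from B3LYP-D3(BJ)/def2-SVP to PBE0-D3(BJ)/def2-TZVP//B3LYP-D3(BJ)/def2-SVP, in electronic energy in the gas phase, moves the barrier, counted from the reactant at its lowest located minimum, by 0.8 kcal/mol: the two values count as about the same. Then, going from B3LYP-D3(BJ)/def2-SVP to ωB97X-D/def2-SVP//B3LYP-D3(BJ)/def2-SVP, in electronic energy in the gas phase, raises the barrier, counted from the reactant at its lowest located minimum, by 5.8 kcal/mol.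

What about a surrounding medium? Take the first solvent: going from the gas phase to a conductor-like polarizable continuum model of acetonitrile at B3LYP-D3(BJ)/def2-SVP, in electronic energy, lowers the barrier, counted from the reactant at its lowest located minimum, by 2.5 kcal/mol. Its second model is close at hand: going from the gas phase to the SMD (solvation model based on density) continuum model of acetonitrile at B3LYP-D3(BJ)/def2-SVP, in electronic energy, lowers the barrier, counted from the reactant at its lowest located minimum, by 2.4 kcal/mol. Turn to the other solvent, and going from the gas phase to a conductor-like polarizable continuum model of toluene at B3LYP-D3(BJ)/def2-SVP, in electronic energy, lowers the barrier, counted from the reactant at its lowest located minimum, by 1.3 kcal/mol. Its second model completes the round: going from the gas phase to the SMD (solvation model based on density) continuum model of toluene at B3LYP-D3(BJ)/def2-SVP, in electronic energy, lowers the barrier, counted from the reactant at its lowest located minimum, by 1.2 kcal/mol.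

Where does the step lead? The step has a reaction energy that comes to 7.9 kcal/mol in electronic energy between the minima at the two ends of the path at ωB97M-V/def2-TZVP//B3LYP-D3(BJ)/def2-SVP in the gas phase. The path shows a reaction energy that comes to 7.6 kcal/mol in electronic energy between the minima at the two ends of the path at B3LYP-D3(BJ)/def2-SVP in the gas phase. The step also carries a reaction energy that comes to 12.0 kcal/mol in electronic energy between the separate, relaxed molecules of the two sides at ωB97M-V/def2-TZVP//B3LYP-D3(BJ)/def2-SVP in the gas phase. The blind forecast of -4.0 kcal/mol for the reaction energy in electronic energy between the separate, relaxed molecules of the two sides at ωB97M-V/def2-TZVP//B3LYP-D3(BJ)/def2-SVP in the gas phase was 16.0 kcal/mol too low.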